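`CC(C)O[C:8]1=[CH:3][C:7](=O)[C@@H:6]1C`

What is the barrier of the step drawn below, and what does that number depend on? C8 carries the isopropoxy group, C6 carries a methyl group and one hydrogen, C7 carries the carbonyl oxygen, and C3 carries one hydrogen. The reactant holds a four-membered ring with a carbon-carbon double bond inside it. The step reads `CC(C)O[C:8]1=[CH:3][C:7](=O)[C@@H:6]1C>>CC(C)O/[C:8]([CH:3]=[C:7]=O)=[CH:6]/C`. C7-C6 breaks, C7-C3 gains double-bond character, C8-C6 rises to a double bond, and C3-C8 drops to a single bond. The step drawn here, read from left to right, is an electrocyclic ring opening of a cyclobutenone to a vinylketene.

How high is the saddle point of this step? How does its height change from one kind of energy to the next? What do other levels of theory give on the same geometries, and what does a solvent continuum do to it?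

The setting, unless another is named: electronic energy, ωB97M-V/def2-TZVP//B3LYP-D3(BJ)/def2-SVP, the gas phase; a barrier is measured from the reactant at its lowest located minimum. Bare electronic energy is the starting point, and here the calculation finds a barrier above the reactant at its lowest located minimum, in electronic energy at ωB97M-V/def2-TZVP//B3LYP-D3(BJ)/def2-SVP in the gas phase that comes to 30.4 kcal/mol. Zero-point energy comes in next, with a barrier above the reactant at its lowest located minimum, in electronic energy with zero-point energy at ωB97M-V/def2-TZVP//B3LYP-D3(BJ)/def2-SVP in the gas phase that comes to 28.7 kcal/mol. For enthalpy the step has a barrier above the reactant at its lowest located minimum, in enthalpy at ωB97M-V/def2-TZVP//B3LYP-D3(BJ)/def2-SVP in the gas phase that comes to 28.7 kcal/mol. The free energy of activation is the difference in Gibbs free energy between the transition state and the reactant, the quantity that sets the rate of the step. The harmonic treatment brings a barrier above the reactant at its lowest located minimum, in free energy (harmonic, 1 atm) at ωB97M-V/def2-TZVP//B3LYP-D3(BJ)/def2-SVP in the gas phase that comes to 28.8 kcal/mol. Turning to the low modes, the calculation arrives at a barrier above the reactant at its lowest located minimum, in free energy (low modes after Grimme, 1 atm) at ωB97M-V/def2-TZVP//B3LYP-D3(BJ)/def2-SVP in the gas phase that comes to 28.8 kcal/mol. The standard state comes last among the kinds of energy, with a barrier above the reactant at its lowest located minimum, in free energy (harmonic, 1 M) at ωB97M-V/def2-TZVP//B3LYP-D3(BJ)/def2-SVP in the gas phase that comes to 28.8 kcal/mol. Both changes at once give a barrier above the reactant at its lowest located minimum, in free energy (low modes after Grimme, 1 M) at ωB97M-V/def2-TZVP//B3LYP-D3(BJ)/def2-SVP in the gas phase that comes to 28.8 kcal/mol. The level of the geometries has a shift of its own here: going from electronic energy to free energy (harmonic, 1 atm) at B3LYP-D3(BJ)/def2-SVP in the gas phase lowers the barrier, counted from the reactant at its lowest located minimum, by 1.6 kcal/mol.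

Now the geometries stay and the level of theory changes. On the geometries optimised at B3LYP-D3(BJ)/def2-SVP, the saddle point's and those of the minima on both sides, the barrier in electronic energy above the reactant at its lowest located minimum in the gas phase comes to 27.0 kcal/mol at B3LYP-D3(BJ)/def2-SVP, 27.0 kcal/mol at B3LYP-D3(BJ)/6-31G(d), 30.1 kcal/mol at M06-2X/6-311+G(d,p), 29.0 kcal/mol at PBE0-D3(BJ)/def2-TZVP and 30.4 kcal/mol at ωB97M-V/def2-TZVP. Each of these can be set against the level of the geometries. Staying with the same functional and changing the basis set, set against B3LYP-D3(BJ)/def2-SVP, B3LYP-D3(BJ)/6-31G(d)//B3LYP-D3(BJ)/def2-SVP moves the barrier, counted from the reactant at its lowest located minimum, by 0.0 kcal/mol, which counts as about the same, both in electronic energy in the gas phase. Among the other functionals, set against B3LYP-D3(BJ)/def2-SVP, PBE0-D3(BJ)/def2-TZVP//B3LYP-D3(BJ)/def2-SVP raises the barrier, counted from the reactant at its lowest located minimum, by 2.0 kcal/mol, both in electronic energy in the gas phase. For the remaining one, set against B3LYP-D3(BJ)/def2-SVP, M06-2X/6-311+G(d,p)//B3LYP-D3(BJ)/def2-SVP raises the barrier, counted from the reactant at its lowest located minimum, by 3.1 kcal/mol, both in electronic energy in the gas phase.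

The medium is the last question, with two solvents and two continuum models. In the first solvent, the barrier, counted from the reactant at its lowest located minimum, rises by 1.4 kcal/mol on the way from the gas phase into a conductor-like polarizable continuum model of toluene, at B3LYP-D3(BJ)/def2-SVP, in electronic energy, and the barrier, counted from the reactant at its lowest located minimum, rises by 1.7 kcal/mol on the way from the gas phase into the SMD (solvation model based on density) continuum model of toluene, at B3LYP-D3(BJ)/def2-SVP, in electronic energy. In the second solvent, the barrier, counted from the reactant at its lowest located minimum, rises by 2.5 kcal/mol on the way from the gas phase into a conductor-like polarizable continuum model of acetonitrile, at B3LYP-D3(BJ)/def2-SVP, in electronic energy, and the barrier, counted from the reactant at its lowest located minimum, rises by 2.7 kcal/mol on the way from the gas phase into the SMD (solvation model based on density) continuum model of acetonitrile, at B3LYP-D3(BJ)/def2-SVP, in electronic energy.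

Where does the step lead? The step has a reaction energy of 7.8 kcal/mol between the minima at the two ends of the path, in electronic energy at B3LYP-D3(BJ)/def2-SVP in the gas phase. The same step shows a reaction energy of 9.8 kcal/mol between the minima at the two ends of the path, in electronic energy at ωB97M-V/def2-TZVP//B3LYP-D3(BJ)/def2-SVP in the gas phase.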